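What does this tetrazole turn into when it comes apart, and which bonds go?

Start from the drawing, `CC(C)(C)[n:4]1[n:1][cH:3][n:5][n:9]1>>CC(C)(C)[N-:4][N+:1]#[CH:3].[N:5]#[N:9]`: a tert-butyl group sits on N4, one hydrogen sits on C3, and N5 and N9 carry no substituent. As drawn, from left to right, this step is a loss of dinitrogen from a 2-substituted tetrazole to a nitrile imine. The reactant, `CC(C)(C)[n:4]1[n:1][cH:3][n:5][n:9]1`, is a five-membered ring of four nitrogens and one carbon. On the product side two of its bonds are gone: C3-N5 breaks and N4-N9 breaks. No atom takes a new partner. N5 and N9 leave as dinitrogen, `[N:5]#[N:9]`, with N9-N5 drawn as a triple bond. The other product, `[CH:3]#[N+:1][N-:4]C(C)(C)C`, is the nitrile imine, an open chain of three atoms. C3 stands at one end with its hydrogen and a triple bond to N1; N1 in the middle bears a formal positive charge; N4 at the other end bears a formal negative charge and the tert-butyl group.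

The geometries come from B3LYP-D3(BJ)/def2-SVP and stay the same at both levels; each reaction energy is taken between the separate, relaxed molecules of the two sides; electronic energies in the gas phase are used throughout. At B3LYP/def2-SVP this step's reaction energy is 23.2 kcal/mol; at B3LYP-D3(BJ)/def2-SVP it is 26.6 kcal/mol: the reaction energy shifts by +3.4 kcal/mol. In this class, with 274 steps counted, the shift has a median of +3.6 kcal/mol, eight of ten from +2.9 kcal/mol to +4.3 kcal/mol; this step, one of those counted, lies inside that span. Given a further step of the class, add 3.6 kcal/mol to its reaction energy at B3LYP/def2-SVP to estimate the one at B3LYP-D3(BJ)/def2-SVP, give or take 0.7 kcal/mol, that span's farthest reach from its median; the margin tells how well the one level can stand in for the other in this class, not how accurate either is. For this step the rule yields 23.2 kcal/mol plus 3.6 kcal/mol, that is 26.8 kcal/mol, where B3LYP-D3(BJ)/def2-SVP gives 26.6 kcal/mol, 0.2 kcal/mol away, inside the margin.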